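`C[CH:9]=[N+:1]=[N-:5].COC(OC)/[CH:6]=[CH:4]/C`

The diazo carbon C9 carries one methyl group and one hydrogen; it is joined to N1, and N1 to the terminal N5. On the alkene, C6 carries a carbon with two methoxy groups, and C4 carries a methyl group.

The whole step as drawn is `C[CH:9]=[N+:1]=[N-:5].COC(OC)/[CH:6]=[CH:4]/C>>COC(OC)[C@@H:6]1[N:5]=[N:1][C@@H:9](C)[C@H:4]1C`. The new bonds are C9-C4 and N5-C6, and the product ring holds five atoms: C9, N1, N5, C6 and C4. C9-N1 drops to a single bond, and C4-C6 drops to a single bond. As drawn, from left to right, this step is a 1,3-dipolar cycloaddition of a diazo compound to an alkene.

How high is the barrier of this step? From which starting point is it counted? Does the number move when the level of theory or the surroundings of the molecules change?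

A barrier needs its terms stated: unless something else is named, barriers are counted from the separated molecules and given in electronic energy, in the gas phase, at ωB97M-V/def2-TZVP//B3LYP-D3(BJ)/def2-SVP. On these terms, the calculation places the saddle point at a barrier of 16.0 kcal/mol above the separated molecules, in electronic energy at ωB97M-V/def2-TZVP//B3LYP-D3(BJ)/def2-SVP in the gas phase.

The two partners can also meet and settle into a complex, the minimum at the reactant end of the path. What happens to the barrier if the count starts there? The same saddle point carries a barrier of 20.9 kcal/mol above the complex of the two partners, in electronic energy at ωB97M-V/def2-TZVP//B3LYP-D3(BJ)/def2-SVP in the gas phase.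

The level that produced the geometries has its own pair of starting points. Counted from the complex of the two partners the barrier in electronic energy at B3LYP-D3(BJ)/def2-SVP in the gas phase is 7.6 kcal/mol higher than counted from the separated molecules. The depth of the complex is no sharp number here: in a double-zeta basis close partners borrow each other's basis functions, and that lowers both the complex and the transition state by a few kcal/mol against the separated molecules.

The next question concerns the method. The structures now stay fixed, and only the energy evaluated on them changes. What does each level give? One set of structures, the saddle point and the minima on both sides as optimised at B3LYP-D3(BJ)/def2-SVP, gives a barrier in electronic energy above the separated molecules in the gas phase of 12.1 kcal/mol at B3LYP-D3(BJ)/def2-SVP, 14.4 kcal/mol at M06-2X/6-311+G(d,p), 13.3 kcal/mol at M06-2X/6-31G(d), 15.8 kcal/mol at ωB97X-D/6-311+G(d,p) and 16.0 kcal/mol at ωB97M-V/def2-TZVP.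

Each of these values can also be held against the level that made the geometries. Two of the comparisons run as follows: in electronic energy in the gas phase, the change from B3LYP-D3(BJ)/def2-SVP to M06-2X/6-31G(d)//B3LYP-D3(BJ)/def2-SVP raises the barrier, counted from the separated molecules, by 1.2 kcal/mol, and in electronic energy in the gas phase, the change from B3LYP-D3(BJ)/def2-SVP to M06-2X/6-311+G(d,p)//B3LYP-D3(BJ)/def2-SVP raises the barrier, counted from the separated molecules, by 2.3 kcal/mol. The third comparison completes the series: in electronic energy in the gas phase, the change from B3LYP-D3(BJ)/def2-SVP to ωB97X-D/6-311+G(d,p)//B3LYP-D3(BJ)/def2-SVP raises the barrier, counted from the separated molecules, by 3.7 kcal/mol.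

The last question about the barrier is what the surroundings of the molecules do to the climb. For the first solvent, at B3LYP-D3(BJ)/def2-SVP, in electronic energy, a conductor-like polarizable continuum model of acetonitrile in place of the gas phase raises the barrier, counted from the separated molecules, by 1.5 kcal/mol; with the second model of that solvent, at B3LYP-D3(BJ)/def2-SVP, in electronic energy, the SMD (solvation model based on density) continuum model of acetonitrile in place of the gas phase moves the barrier, counted from the separated molecules, by 0.8 kcal/mol: the two values count as about the same. For the other solvent, at B3LYP-D3(BJ)/def2-SVP, in electronic energy, a conductor-like polarizable continuum model of toluene in place of the gas phase moves the barrier, counted from the separated molecules, by 0.9 kcal/mol: the two values count as about the same; with its second model, at B3LYP-D3(BJ)/def2-SVP, in electronic energy, the SMD (solvation model based on density) continuum model of toluene in place of the gas phase moves the barrier, counted from the separated molecules, by 0.5 kcal/mol: the two values count as about the same.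

Where does the step lead once the ring has closed?

The step shows a -35.5 kcal/mol reaction energy between the minima at the two ends of the path, in electronic energy at ωB97M-V/def2-TZVP//B3LYP-D3(BJ)/def2-SVP in the gas phase.

The calculation also finds a -27.6 kcal/mol reaction energy between the minima at the two ends of the path, in electronic energy at B3LYP-D3(BJ)/def2-SVP in the gas phase.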